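`N#CC[N:2]=[N+:9]=[N-:5].C/[CH:8]=[CH:7]/C>>C[C@H:8]1[N:2](CC#N)[N:9]=[N:5][C@@H:7]1C`

`N#CC[N:2]=[N+:9]=[N-:5].CO/[CH:8]=[CH:7]/C>>CO[C@H:8]1[N:2](CC#N)[N:9]=[N:5][C@@H:7]1C`

As drawn, from left to right, either reaction is a 1,3-dipolar cycloaddition of an azide to an alkene.

The single change between the two structures is the group on C8: the methyl member has a methyl group there, the methoxy member a methoxy group, joined to C8 through its oxygen. The rest of the drawing is common to both. The azide is a chain of three nitrogens, N2, N9 and N5, in which N9 carries the formal positive charge and N5 the formal negative one; N2 bears a methylene group that ends in a cyano group. The alkene has its double bond between C8 and C7, with a methyl group on C7 and a hydrogen on each of the two carbons; the group on C8 and the methyl group on C7 stand trans across that double bond. In each reaction two bonds form, N2-C8 and N5-C7, and no bond breaks. C8-C7 drops to a single bond, and N2-N9 drops to a single bond. The varied group stands directly on C8, an atom that gains a bond. Each product is a triazoline, a ring of five atoms in the sequence N2, N9, N5, C7, C8, with a double bond between N9 and N5 and the cyanomethyl group on N2.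

The zero of both barriers is the separated molecules; a gap is called only where it is larger than 1.0 kcal/mol; electronic energy and the level B3LYP-D3(BJ)/def2-SVP apply to every barrier here; no structure is optimised anew in the solvent model: the geometries are the gas-phase ones. In the gas phase the calculation gives 12.5 kcal/mol for the methyl member and 10.3 kcal/mol for the methoxy member; the methoxy member's is the lower by 2.2 kcal/mol. In a conductor-like polarizable continuum model of acetonitrile one finds a barrier of 13.8 kcal/mol for the methyl member and of 12.4 kcal/mol for the methoxy member: the two lie 1.4 kcal/mol apart, and the methoxy member has the lower barrier. From the gas phase to the conductor-like model of acetonitrile the methyl member's barrier moves by +1.3 kcal/mol and the methoxy member's by +2.1 kcal/mol: the gap (the methoxy member's barrier less the methyl member's) goes from -2.2 kcal/mol to -1.4 kcal/mol and so moves by 0.8 kcal/mol. Among 490 counted pairs that 505 reactions of the class form, a gap moves by 0.5 kcal/mol in the median where a barrier moves by 1.4 kcal/mol (sizes alone), and by 1.1 kcal/mol or less in eight pairs of ten; among the 278 pairs with a called gap in the gas phase the order is the same in the conductor-like model of acetonitrile for 228, the other way round for none and too close to call for 50; the count takes in this pair too. When a further pair of the class is taken up, the estimate of the gap in the conductor-like model of acetonitrile is the gap in the gas phase, to within 1.1 kcal/mol in eight cases of ten; a barrier by itself moves by 1.4 kcal/mol in the median, at least twice as far as a gap (0.5 kcal/mol); these numbers leave aside how near the continuum model comes to the truth. This pair's gap moves by 0.8 kcal/mol, within the allowance of 1.1 kcal/mol; the pair's order holds: the methoxy member has the lower barrier in the gas phase and in the conductor-like model of acetonitrile.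

How often such an estimate holds was counted on some computed cases of the class; for further cases it may hold less often.

The gas-phase barriers are better taken from ωB97M-V/def2-TZVP, which on the same geometries gives 19.0 kcal/mol for the methyl member and 17.4 kcal/mol for the methoxy member.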